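What has to happen in this step, `C1COC([C:9](=[CH2:7])/[CH:3]=[CH:4]\[CH3:8])O1>>C1COC(/[C:9]([CH3:7])=[CH:3]/[CH:4]=[CH2:8])O1`, and how high is its barrier?

Start with the bonds to be made and broken: H8-C7 forms and H8-C8 breaks. A single hydrogen trades one carbon partner for another, and everything else in the step is a reshuffling of double bonds along the carbon skeleton.

So read the reactant, `[CH2:7]=[C:9](/[CH:3]=[CH:4]\[CH3:8])C1OCCO1`, atom by atom. C9 carries a five-membered ring with two oxygens, attached through the ring carbon that stands between both oxygens. C9 is doubly bonded to C7, a methylene end, and singly bonded to C3. C3 is doubly bonded to C4, and C4 bears C8, a methyl group that holds H8. On that double bond, C9 and C8 stand on the same side. The five carbons C7, C9, C3, C4 and C8 make an unbranched chain, and H8 passes from one end of this chain to the other.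

Now count valences along the chain. C7 takes on H8, so C9-C7 drops to a single bond. C9 then has a valence free, so C3-C9 rises to a double bond. At the far end, C8 gives up H8, so C8-C4 rises to a double bond, and C4-C3 drops to a single bond. This is bookkeeping, and all of it belongs to the same step.

The result is the product, `[CH2:8]=[CH:4]/[CH:3]=[C:9](\[CH3:7])C1OCCO1`. There, C7 is a methyl group on C9 and C8 is a methylene end. Both sides hold two carbon-carbon double bonds joined through one single bond, and no atom on either side bears a formal charge. The ring with two oxygens keeps all its bonds.

How high, then, is the pass between these two structures?

Each number in a solvent rests on single points at the gas-phase geometries, in electronic energy at B3LYP-D3(BJ)/def2-SVP, and is set against the gas phase; the barrier is counted from the minimum at the reactant end of the path; up to 0.5 kcal/mol counts as about the same. For the passage of H8 from C8 to C7, the calculation finds a barrier of 33.0 kcal/mol in the gas phase. In the conductor-like model acetonitrile lowers the barrier by 0.4 kcal/mol and toluene lowers it by 0.2 kcal/mol: both count as about the same as in the gas phase. In SMD acetonitrile lowers the barrier by 0.4 kcal/mol and toluene lowers it by 0.2 kcal/mol: both count as about the same as in the gas phase. For each solvent the two continuum models, the conductor-like one and SMD, give barriers within 0.5 kcal/mol of each other. The charges are IAO charges. As drawn, the named atoms are the five chain carbons C7, C9, C3, C4 and C8 and the hydrogen H8 of the methyl group at C8; at them H8-C8 breaks, H8-C7 forms, and C9-C7, C3-C9, C4-C3 and C8-C4 change between single and double. At the transition state the named atoms bear about as much charge, signs aside, as at the reactant end of the path. Take 100 steps computed alike whose named atoms bear about as much charge, signs aside, at the transition state: acetonitrile in the conductor-like model lowers the barrier in 51 of them, leaves it about the same in 33 and raises it in 16; this step is among the 33 with about the same barrier; in SMD acetonitrile leaves this step's barrier about the same.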